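What happens in this step, and how high is its barrier: `c1cc(ccc1-c1ccc(cc1)/C=N/c1c(OC[CH:9]=[CH2:1])[c:3]c(cc1)C(=O)O)/C=N/c1c(cc(cc1)C(=O)O)O>>c1(C(O)=O)ccc(/N=C/c2ccc(-c3ccc(/C=N/c4ccc(C(=O)O)[c:3]5[C@@H:9](COc45)[CH2:1])cc3)cc2)c(c1)O`?

Let us read the drawing slowly. C3 is a ring carbon that carries neither a hydrogen nor a substituent. One of its ring neighbours bears the carboxylic acid group, and the other bears the ether oxygen of the allyl group. That oxygen is joined through a methylene carbon to C9, the internal alkene carbon, and C1 is the methylene end of the alkene. The new bond C9-C3 forms, and C1-C9 turns into a single bond.

The step is an attack of an aryl radical on an allyl group that closes a five-membered ring.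

The forecaster reasoned that a strong new carbon-carbon bond would replace a weak alkene pi bond. It expected a reactive aryl radical to give a calmer alkyl radical, and it concluded that the transition state should be early. The forming bond should then remain long. The forecaster thought the short tether would be the main source of the barrier. It reasoned that freezing the rotations of the allyl chain would add to the free energy.

Now the lengths. The calculation shows C1-C9 measuring 1.32 Å at the reactant end. Then come C9-C3 at 2.37 Å at the saddle point and C1-C9 at 1.34 Å at the saddle. The forecast of 2.25 Å for C9-C3 proved 0.12 Å too short. The new ring shows C9-C3 at 1.52 Å at the path's product end and C1-C9 at 1.49 Å at the product end.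

For the energies, gas-phase free energy (low modes treated after Grimme, 298 K, 1 atm) is meant, counted from the path's first minimum. Behind both energies and geometries stands OrbMol v2 (a neural network potential).

The climb comes out as a 2.1 kcal/mol barrier. The blind guess of 6.0 kcal/mol for the barrier turned out 3.9 kcal/mol too high. The two sides of the step are separated by a reaction energy of -34.1 kcal/mol between the path's two minima. The path was followed from one starting conformer. The potential was trained to match ωB97M-V with def2-TZVPD.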